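Reading the drawing for my own later use, the groups on the reacting atoms come first: `COC(=O)C[C:4]#[N+:9][S-:3].CC(=O)O[CH:7]=[CH2:5]>>COC(=O)C[C:4]1=[N:9][S:3][CH2:5][C@H:7]1OC(C)=O`. On the left, C4 carries a methylene group, and that methylene carries the methyl ester. C4 is triply bonded to N9, N9 holds the formal plus charge, and S3, bonded to N9, holds the formal minus charge. The reacting ends of this partner are C4 and S3, with N9 between them. In the other partner, C7 bears the oxygen of the acetate group and is doubly bonded to C5, a bare methylene end. The step drawn here, read from left to right, is a 1,3-dipolar cycloaddition of a nitrile sulfide to an alkene.

Now the bonds. Two bonds form, C4-C7 and S3-C5. C7-C5 drops to a single bond, and C4-N9 drops to a double bond. N9 and S3 stay bonded to each other. Walking round the new ring as drawn gives S3, C5, C7, C4, N9 and back to S3. The product as drawn holds a five-membered ring and carries no formal charges. The ester arm stays on C4 and the acetate stays on C7, so these two groups end up on neighbouring ring atoms, while C5 carries only hydrogens and sits next to S3.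

Conventions for these notes: energies are given in electronic energy at B3LYP-D3(BJ)/def2-SVP in the gas phase, unless something else is named, and a barrier is counted from the complex of the two partners. For the bonds, the bond orders are of Wiberg's kind, in the IAO basis.

Take C4-C7 and S3-C5 on the climb: at 26% of the stretch of the path in which the bonds change the electronic energy at B3LYP-D3(BJ)/def2-SVP in the gas phase is 11.7 kcal/mol above the complex of the two partners, with C4-C7 at 2.41 Å (bond order 0.16), S3-C5 at 2.75 Å (0.18).

Where does the transition state lie? The transition state lies at 39% of the stretch of the path in which the bonds change, and judged by how far the bond changes have come, the transition state is early.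

How high is the saddle point on the way to C4-C7 and S3-C5? The calculation gives a barrier of 13.1 kcal/mol in electronic energy above the complex of the two partners at B3LYP-D3(BJ)/def2-SVP in the gas phase. Beside it stands a barrier of 15.6 kcal/mol in electronic energy above the complex of the two partners at ωB97M-V/def2-TZVP//B3LYP-D3(BJ)/def2-SVP in the gas phase.

Do C4-C7 and S3-C5 change together or one after the other? At the transition state, C4-C7 and S3-C5 are about equally far along. Over the path, C4-C7 is half changed at 51% of the stretch of the path in which the bonds change, and S3-C5 is half changed at 53% of that stretch.

How many stages does the change in C4-C7 and S3-C5 take? Along the path the bonds change in one stage.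

Back to C4-C7 and S3-C5, now past the saddle point: at 96% of the stretch of the path in which the bonds change the electronic energy at B3LYP-D3(BJ)/def2-SVP in the gas phase is 21.5 kcal/mol below the complex of the two partners, with C4-C7 at 1.60 Å (bond order 0.92), S3-C5 at 2.16 Å (0.88).

At 96% of that stretch the path is not yet at its end: the energy there lies 13.8 kcal/mol above the minimum at the product end of the path. The step as drawn has a reaction energy in electronic energy between the minima at the two ends of the path at B3LYP-D3(BJ)/def2-SVP in the gas phase that comes to -35.3 kcal/mol. On the same geometries the more reliable ωB97M-V/def2-TZVP gives this step a reaction energy of -45.4 kcal/mol.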